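The ring of atoms in which the bonds change is assembled from two molecules, and the drawn reaction gives each of its atoms a label: `CC[C:9]1=[CH:8][CH:5]=[CH:7]C1.N#C[C:4]#[CH:2]>>CC[C@@:9]12C[C@@H:7]([CH:5]=[CH:8]1)[C:4](C#N)=[CH:2]2`.

The step drawn here, read from left to right, is a Diels-Alder reaction with an alkyne as the dienophile.

Which molecule supplies four atoms of that ring? The diene `CC[C:9]1=[CH:8][CH:5]=[CH:7]C1` does. It is a ring of five carbons. C9-C8 and C5-C7 are its two double bonds, and C8-C5 is the single bond between them. The fifth ring atom is an unlabelled methylene carbon, which links C7 back to C9. C9 bears an ethyl group, while C8, C5 and C7 each bear a hydrogen.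

Which molecule supplies the other two atoms? The alkyne `N#C[C:4]#[CH:2]` does, through its triple bond C2-C4. C2 bears a hydrogen and C4 bears the cyano group.

Which atoms meet? At the saddle point, C9, C8, C5, C7, C4 and C2 form a ring of six atoms. Two bonds form across it: C9-C2 and C7-C4. The ethyl-bearing carbon of the diene thus meets the hydrogen-bearing carbon of the alkyne, and C7 meets the cyano-bearing carbon.

What becomes of the bonds already present? C8-C5 rises to a double bond. C9-C8 drops to a single bond, and so does C5-C7. C2-C4 drops from a triple bond to a double bond. Nothing leaves either molecule.

What is new in the product `CC[C@:9]12[CH:8]=[CH:5][C@H:7](C1)[C:4](C#N)=[CH:2]2`? It is bicyclic, with C9 and C7 as the two bridgehead atoms. Three links join them: the methylene carbon, the pair C8 and C5, and the pair C2 and C4. C9 now bears the ethyl group, C4 the cyano group, and C7, C5, C8 and C2 a hydrogen each.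

In this class two molecules meet at the saddle point; level, geometries and harmonic frequencies: B3LYP-D3(BJ)/def2-SVP, gas phase; both barriers count from the separated molecules. The energy that vibrations keep at absolute zero, the zero-point energy, differs between starting point and saddle point: that difference is added. 10.1 kcal/mol in electronic energy, 11.3 kcal/mol with zero-point energy: a correction of +1.2 kcal/mol. In the 78 reactions counted for this class the median correction is +1.0 kcal/mol, four in five from +0.6 kcal/mol to +1.2 kcal/mol. What to try on a further reaction of the class: add 1.0 kcal/mol, allow a margin of 0.4 kcal/mol; at least four cases in five stayed inside that. Here: 11.1 kcal/mol by the sum, 11.3 kcal/mol by the calculation: 0.2 kcal/mol apart, inside the margin.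

How often such an estimate holds was counted on some computed cases of the class; for further cases it may hold less often.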